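What stands on the reacting atoms can be read from the drawing of the reaction, `O=[C:9]1[O:8][CH2:3][C@@:6]12CO2>>C1O[C:6]1=[CH2:3].O=[C:9]=[O:8]`. The steps of one class all share one pattern of changing bonds between the same elements; in this step a carbon-carbon bond breaks, a carbon-oxygen bond breaks, a carbon-carbon single bond becomes a double bond and a carbon-oxygen single bond becomes a double bond; the members are steps that start from one molecule, taken from two public data sets and computed anew. For the class it counts which bonds change and which of them share an atom, nothing else in the molecule; no member has more than 9 non-hydrogen atoms.

What is the reactant? It is a spiro compound, two rings that share C6. One is a four-membered lactone ring, running C9, O8, C3, C6 and back to C9. The other is a three-membered oxirane ring made of C6, an unlabelled methylene carbon and an unlabelled oxygen.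

What sits on each reacting atom? C9 is the carbonyl carbon of the lactone: it carries an oxygen outside the ring by a double bond and has single bonds to O8 and C6. O8 is the ring oxygen of the ester group, bonded to C9 and C3. C3 is a methylene group between O8 and C6. C6 bears no hydrogen: its four bonds go to C9, to C3 and to the two other atoms of the oxirane.

Which bonds are lost? C9-C6 breaks and O8-C3 breaks in the same step, and the lactone ring opens into two molecules.

What is new in the products? C3-C6 rises to a double bond, which makes C3 a terminal methylene on the oxirane carbon C6 of `C=C1CO1`. C9-O8 rises to a double bond, and C9 now bears two doubly bonded oxygens in carbon dioxide, `O=C=O`.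

Counted from the minimum at the reactant end of the path: electronic energies, gas phase, geometries from B3LYP-D3(BJ)/def2-SVP throughout. The barrier of this step: 48.5 kcal/mol at B3LYP/def2-SVP; 47.9 kcal/mol at B3LYP-D3(BJ)/def2-SVP; the move, -0.6 kcal/mol. Of its class 99 steps are computed alike: for them that move has a median of -0.5 kcal/mol, and eight of ten lie between -0.8 kcal/mol and -0.2 kcal/mol: this step lies inside that span. For a next step computed alike expect the barrier at B3LYP-D3(BJ)/def2-SVP within 0.3 kcal/mol of its barrier at B3LYP/def2-SVP plus the class's median: it held in eight of ten or more of these steps. Left as it stands, this step's 48.5 kcal/mol at B3LYP/def2-SVP lies 0.6 kcal/mol from its barrier at B3LYP-D3(BJ)/def2-SVP; adding the median gives 48.0 kcal/mol and leaves 0.1 kcal/mol: within the allowance. The 99 steps counted include this step.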